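Which bonds have to be made and broken, and between which labelled atoms, in `C[B:3](C)[C@@H:7]1[CH:2]=[CH:8][CH:6]=[C:1]1C(F)F>>C[B:3](C)[C@H:2]1[CH:7]=[C:1](C(F)F)[CH:6]=[CH:8]1`?

The step drawn here, read from left to right, is a [1,5]-sigmatropic shift of a boryl group around a cyclopentadiene ring.

The bond to be made is B3-C2 and the bond to be broken is B3-C7. Both belong to the same boron atom, and its partner changes from one ring carbon to the adjacent one.

The reactant, `C[B:3](C)[C@@H:7]1[CH:2]=[CH:8][CH:6]=[C:1]1C(F)F`, is a neutral molecule built on a five-membered carbon ring. Read around the ring, the atoms are C7, C2, C8, C6 and C1, and C1 is joined back to C7. C7 is the saturated ring carbon and a stereocentre: it bears one hydrogen and B3. B3 has three bonds, to C7 and to two methyl groups. The ring has two double bonds, C2=C8 and C6=C1, joined through the single bond C8-C6. C2, C8 and C6 each bear one hydrogen. C1 bears no hydrogen but carries the difluoromethyl group, whose carbon bears two fluorine atoms and one hydrogen. C7 thus has two ring neighbours: C1, with the difluoromethyl group, and C2, with its hydrogen. The new partner of boron is C2.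

The ring bonds change as well. C7-C1 rises to a double bond, and C8-C6 rises to a double bond. C2-C8 drops to a single bond, and C6-C1 drops to a single bond. All five ring atoms stay joined in the same sequence, and each hydrogen stays on its carbon.

In the product, `C[B:3](C)[C@@H:2]1[CH:8]=[CH:6][C:1](C(F)F)=[CH:7]1`, C2 is the saturated ring carbon and bears B3 and one hydrogen. The new double bonds are C7-C1 and C8-C6, and the difluoromethyl group on C1 now stands on a carbon that is separated from C2 by C7.

Counted from the reactant at its lowest located minimum; in this class one molecule passes through the saddle point; all at B3LYP-D3(BJ)/def2-SVP, geometries and harmonic frequencies too, as an ideal gas at 298.15 K and 1 atm.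

The Gibbs free energy of activation is the electronic barrier plus the changes in zero-point energy and thermal enthalpy, plus the entropy term, which is minus the temperature times the change in entropy.

In electronic energy 7.1 kcal/mol, in free energy 7.7 kcal/mol: this reaction's correction comes to +0.6 kcal/mol.

By itself the entropy term is +1.3 kcal/mol: on one molecule's way to the saddle point, translation and nearly all rotation stay as they were.

46 reactions of the class are counted: their median correction is +0.8 kcal/mol, and four of five run from +0.3 kcal/mol to +1.2 kcal/mol; here it lies inside that range.

Adding 0.8 kcal/mol to the electronic barrier of each of these reactions gave the one in free energy to within 0.5 kcal/mol in at least four cases in five: the margin to keep.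

This reaction's own sum, 7.9 kcal/mol, misses the computed 7.7 kcal/mol by 0.2 kcal/mol: inside the margin.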